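`COC[C@H](C)[c:4]1[n:7][s:1][c:6](=O)[o:2]1`

C4-O2 and S1-C6 are the two bonds to be broken in the reaction `COC[C@H](C)[c:4]1[n:7][s:1][c:6](=O)[o:2]1>>COC[C@H](C)[C:4]#[N+:7][S-:1].O=[C:6]=[O:2]`. The step drawn here, read from left to right, is a loss of carbon dioxide from a 1,3,4-oxathiazol-2-one to a nitrile sulfide.

The reactant, `COC[C@H](C)[c:4]1[n:7][s:1][c:6](=O)[o:2]1`, is one molecule with a ring of five atoms and a side chain. Going round the ring, C4 is bonded to N7, N7 to S1, S1 to C6, C6 to O2, and O2 back to C4. C6 also carries an oxygen outside the ring, drawn as a carbonyl group. C4-O2 and S1-C6 are the two links between a fragment of C4, N7 and S1 and a fragment of C6, O2 and that outer oxygen. Breaking both leaves two molecules, `COC[C@H](C)[C:4]#[N+:7][S-:1]` and `O=[C:6]=[O:2]`. O2, bonded to both C4 and C6 in the reactant, stays with C6; S1, bonded to both N7 and C6, stays with N7. No new bond appears between atoms that start apart: every pair bonded in the products is already bonded in the reactant. C6-O2 rises to a double bond, and C6 ends with two double bonds to oxygen, one to O2 and one to the outer oxygen. C4-N7 is drawn as a triple bond in the nitrile sulfide, where N7 carries a formal positive charge and S1 a formal negative one. The nitrogen-sulfur link stays in place from reactant to product, and S1 ends as the terminal atom of the chain.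

C4 carries the side chain, attached through a stereogenic carbon that bears a hydrogen, a methyl group and a methoxymethyl group. That stereocentre stands next to C4, and none of its bonds is among those that change: the side chain reappears on the nitrile sulfide with the configuration as drawn. N7, S1 and O2 bear no substituent, and C6 bears just the outer oxygen. The left side of the reaction is one neutral molecule, and the right side is carbon dioxide beside a nitrile sulfide with separated formal charges, neutral overall.

A bond's progress is the share made of its change in Wiberg bond order from end to end of the path; the energies, electronic, in the gas phase, at B3LYP-D3(BJ)/def2-SVP, count from the minimum at the reactant end of the path. The step has a barrier of 31.8 kcal/mol and a reaction energy of +9.0 kcal/mol. The saddle point in numbers: C4-O2 2.06 Å (bond order 0.25) and S1-C6 2.18 Å (bond order 0.54). The 44 steps of its class, computed alike, have a median of 62% for how far the two breaking bonds have come at the saddle point, and eight of ten lie between 61% and 63%; here it is 62% on the mean: this step lies at that median. Cut in two at their median reaction energy, +8.6 kcal/mol, these steps stand so: the less uphill half has its saddle points at a median of 62%, the other half at 62%: within a point of each other: in this class the two halves do not part; this step is of the more uphill half. Beside two other classes computed alike, from the most downhill on, each with its median reaction energy and the median of how far the bonds have come at its saddle points: 166 steps of the kind an intramolecular Diels-Alder reaction: -36.3 kcal/mol, 35%; 36 steps of the kind a transfer of two hydrogens from an amine borane to an imine: -19.1 kcal/mol, 38%; this step's own class, 44 steps: +8.6 kcal/mol, 62%. Of every 100 steps of this step's class 100 have the bond in C4-O2's place further along at the saddle point, 0 the one in S1-C6's place, and in 0 the two are level or no call can be made; in this step C4-O2 is the further along. Eight of ten or more of the steps of this step's class keep within one point of its median; allow for as much on a next step of the class.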